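Student: In `O=[C:6]=[CH:7]Cl.CCO[CH:2]=[CH2:4]>>CCO[C@@H:2]1[C@@H:7](Cl)[C:6](=O)[CH2:4]1`, which bonds have to be made and broken, and what barrier does the step have?

Tutor: Two bonds have to be made: C7-C2 forms and C6-C4 forms. As drawn, from left to right, this step is a [2+2] cycloaddition of a ketene with an alkene to a cyclobutanone. In chloroketene, C6 carries the oxygen by a double bond and is doubly bonded to C7, which bears one chlorine and one hydrogen. The alkene is ethyl vinyl ether: C2 bears the ethoxy group through its oxygen and one hydrogen, and C4 is a methylene end with two hydrogens. Nothing comes apart entirely: C7-C6 drops to a single bond, and C4-C2 drops to a single bond. The new ring has four carbons, with the ketone at C6, and C7 and C2 are now stereocentres, one with the chlorine, the other with the ethoxy group. Gas phase, electronic energies, barriers from the separated molecules; the geometries come from B3LYP-D3(BJ)/def2-SVP. The barrier of this step: 5.3 kcal/mol at B3LYP-D3(BJ)/def2-SVP; 10.4 kcal/mol at ωB97M-V/def2-TZVP; the move, +5.1 kcal/mol. Its class, 80 steps computed alike, has a median of +5.5 kcal/mol for that change, with eight of ten from +4.7 kcal/mol to +6.8 kcal/mol: this step lies inside that span. For a next step of this class computed alike, add the class's median to its barrier at B3LYP-D3(BJ)/def2-SVP and allow 1.3 kcal/mol either way for the barrier at ωB97M-V/def2-TZVP: eight of ten or more of the steps counted came within the allowance. Left as it stands, this step's 5.3 kcal/mol at B3LYP-D3(BJ)/def2-SVP lies 5.1 kcal/mol from its barrier at ωB97M-V/def2-TZVP; the median puts the sum at 10.8 kcal/mol, a distance of 0.4 kcal/mol: within the allowance. This step belongs to the 80 steps counted.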